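The step as drawn is `C[C:2](C)([CH3:9])[N+:4](C)(C)[O-:5]>>C[C:2](C)=[CH2:9].C[N:4](C)[OH:5]`.

The step drawn here, read from left to right, is a Cope elimination.

What sits at the reacting atoms on the left? The one reactant is an amine oxide: N4 bears a positive formal charge and O5, singly bonded to it, a negative one. N4 also carries two methyl groups and is bonded to C2, the central carbon of a tert-butyl group. C9 is one of the three methyl carbons of that group, and H9 is one of its hydrogens. In the reactant, a chain of atoms runs from O5 through N4 and C2 to C9.

What stands on the right? Two neutral molecules: the alkene isobutene, which holds C2 and C9, and dimethylhydroxylamine, which holds N4, O5 and H9.

Which bonds are gone, and which are new? C2-N4 breaks and H9-C9 breaks. H9-O5 forms, and C9-C2 rises to a double bond.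

The two reaction energies told here are taken between the separate, relaxed molecules of the two sides, as the product side's energy less the reactant side's; geometries, harmonic frequencies and energies are all computed at B3LYP-D3(BJ)/def2-SVP in the gas phase; in this class one molecule becomes two; each species counts as an ideal gas at 1 atm, 298.15 K. This step's reaction energy is 4.1 kcal/mol in electronic energy and -12.4 kcal/mol in free energy: a correction of -16.5 kcal/mol. The entropy term alone comes to -13.9 kcal/mol: two molecules move and turn freely where one did, and what was vibration is now free motion; the rest of the correction, -2.6 kcal/mol, is zero-point energy and thermal enthalpy. For the 8,144 computed steps of whatever class in which one molecule becomes two, the largest with 24 non-hydrogen atoms, the middle one of the corrections is -15.1 kcal/mol; four in five stay between -17.1 kcal/mol and -13.3 kcal/mol; without a class to go by, the estimate is the electronic reaction energy less 15.1 kcal/mol, give or take 2.0 kcal/mol. That margin comes from the steps counted, most of which lose a small molecule, and does not hold for every class: many steps that split a molecule take off about 18 kcal/mol. Within the class, over 66 counted steps, the correction has its median at -17.1 kcal/mol; -18.4 kcal/mol to -16.2 kcal/mol holds four of five; this step lies inside that range. The finer rule puts the reaction energy in free energy of a further step of the class at its electronic reaction energy less 17.1 kcal/mol, margin 1.3 kcal/mol (how far that range reaches from its median); a margin here is on the correction alone, not on the reaction energy's own accuracy. Worked on this step, the rule by the count of molecules gives -11.0 kcal/mol; computed: -12.4 kcal/mol; 1.4 kcal/mol apart, inside the count's margin of 2.0 kcal/mol. With the class's median instead, 4.1 kcal/mol less 17.1 kcal/mol makes -13.0 kcal/mol, 0.6 kcal/mol away from the computed -12.4 kcal/mol, inside the class's margin of 1.3 kcal/mol; on this step the class's rule is the closer of the two.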